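The bonds that have to be broken in `CCCC[C@:8]1([Cl:6])[N:3]=[N:1]1>>CCCC[C:8][Cl:6].[N:3]#[N:1]` are C8-N3 and C8-N1. The step drawn here, read from left to right, is a loss of dinitrogen from a diazirine to a carbene. As a synthetic chemist, I start by reading the left-hand side, which is one neutral molecule with a small ring in it. The ring holds three atoms: C8, N3 and N1. A double bond is drawn between the two nitrogens, and neither nitrogen bears a hydrogen or any other group. Each nitrogen has its bond to C8 and its double bond to the other nitrogen. C8 is the one carbon of the ring and has four single bonds: two to the ring nitrogens, one to the chlorine Cl6 and one to an unbranched butyl chain. That chain reaches C8 through a methylene end and finishes in a methyl group. None of its atoms carries a label, and it is drawn the same on both sides of the arrow. No formal charge is drawn anywhere.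

Two bonds break: C8-N3 and C8-N1. These are the two carbon-nitrogen sides of the ring, so the ring is gone on the right. N3-N1 is drawn as a double bond on the left and as a triple bond on the right. C8-Cl6 is drawn as a single bond on both sides. No bond forms between atoms that started apart, and no hydrogen changes place.

One molecule stands on the left and two stand on the right. New on the right are dinitrogen, in which N3 and N1 bear nothing but their triple bond, and a neutral C8 that bears just two bonds, to Cl6 and to the butyl chain.

Counted from the reactant at its lowest located minimum; in this class one molecule passes through the saddle point; all at B3LYP-D3(BJ)/def2-SVP, geometries and harmonic frequencies too, as an ideal gas at 298.15 K and 1 atm. A Gibbs free energy of activation adds to the electronic barrier the changes in zero-point energy, thermal enthalpy and, times minus the temperature, entropy. This reaction's barrier: 34.7 kcal/mol in electronic energy, 31.9 kcal/mol in free energy; the correction is -2.8 kcal/mol. By itself the entropy term is -0.7 kcal/mol: on one molecule's way to the saddle point, translation and nearly all rotation stay as they were. Four in five of 53 counted reactions of the class show a correction from -2.8 kcal/mol to -1.3 kcal/mol, median -2.1 kcal/mol; here it lies at the lower end of that range. A margin of 0.8 kcal/mol around the electronic barrier less 2.1 kcal/mol took in at least four in five of these reactions: keep it for a further reaction. For this reaction the median correction gives 32.6 kcal/mol, the computed barrier 31.9 kcal/mol: a gap of 0.7 kcal/mol, inside the margin.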